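`CC[S:6]([CH2:8][CH3:5])=[N:3]S(=O)(=O)c1ccccc1Cl`

Look at the groups around S6 in this reaction: `CC[S:6]([CH2:8][CH3:5])=[N:3]S(=O)(=O)c1ccccc1Cl>>[CH2:5]=[CH2:8].CC[S:6][NH:3]S(=O)(=O)c1ccccc1Cl`. What does S6 carry on the left? Two ethyl groups and a doubly bound N3. Only one ethyl group is labelled: C8 is its carbon on S6, and C5 is its methyl end, with H5 among its three hydrogens. And N3? Its other bond goes to a second, unlabelled sulfur, the sulfur of a sulfonyl group with two oxygens, and that group carries a benzene ring with a chlorine on the carbon next to the point of attachment. N3 has no hydrogen on the left.

As drawn, from left to right, this step is a syn elimination of a sulfilimine over five centres, the nitrogen taking the beta hydrogen, giving an alkene and a sulfenamide.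

Now the right side: what do you find there? Two molecules. One is ethene, made of C5 and C8 with their hydrogens. The other holds S6 and N3, with the unlabelled ethyl group on S6 and the sulfonyl group on N3. Which bond is new? The N-H bond H5-N3 forms. Which bonds are gone? H5-C5 breaks, and C8-S6 breaks. Count the hydrogens on the two carbons: C5 has three on the left and two on the right, while C8 has two on both sides. C5-C8, a single bond on the left, rises to a double bond. The bond between S6 and N3, drawn double on the left, is drawn single on the right.

Energies, geometries and harmonic frequencies alike come from B3LYP-D3(BJ)/def2-SVP, gas phase; throughout this class one molecule becomes two; a reaction energy here is the product side's energy less the reactant side's, taken between the separate, relaxed molecules of the two sides; free energies are for ideal gases at 298.15 K, each species at 1 atm; the entropy term of a correction is minus that temperature times the change of entropy, so a loss of entropy gives it a plus sign. A correction of -13.7 kcal/mol leads from this step's reaction energy of 1.9 kcal/mol in electronic energy to -11.8 kcal/mol in free energy. By itself the entropy term is -11.7 kcal/mol: each of the two products has translation and rotation of its own, where the one reactant had a single share; zero-point energy and thermal enthalpy make up the other -2.0 kcal/mol of the correction. Taking every class together, over 8,900 computed steps in which one molecule becomes two, none larger than 27 non-hydrogen atoms, the corrections have their median at -15.2 kcal/mol; -17.1 kcal/mol to -13.4 kcal/mol holds four in five; a step of an unknown class can go by the rule by the count of molecules: take 15.2 kcal/mol off its electronic reaction energy, with a margin of 1.9 kcal/mol. The margin is too narrow for some kinds of splitting, though, which take off about 18 kcal/mol. For the 95 steps counted in this class alone the correction has a median of -13.7 kcal/mol and spans -15.0 kcal/mol to -13.3 kcal/mol in four cases of five; the step told here stands inside that range. With the class known, take 13.7 kcal/mol off a further step's electronic reaction energy to get the one in free energy, with a margin of 1.3 kcal/mol, that range's farthest reach from its median, which covers at least four in five of the counted steps; such a margin covers the correction alone and says nothing of how accurate either reaction energy is. For this step the estimate by the count of molecules is -13.3 kcal/mol, the computed value -11.8 kcal/mol: 1.5 kcal/mol away, inside the count's margin of 1.9 kcal/mol. The class's rule on this step: 1.9 kcal/mol less 13.7 kcal/mol gives -11.8 kcal/mol, which is the computed value to the tenth; the nearer estimate is the class's.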